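The azide `N#CC[N:8]=[N+:7]=[N-:1]` carries a cyanomethyl group on N8, with the cyano group one carbon away from that nitrogen. N7 stands in the middle of the chain, and N1 at its far end bears no group. The alkene `C/[CH:6]=[CH:2]/C1CCCC1` is drawn trans, with a methyl group on C6 and a cyclopentyl group on C2. Each alkene carbon therefore holds one alkyl group and one hydrogen.

Which bonds does each path make? Both paths join the two ends of the azide, N8 and N1, to the two alkene carbons, and they differ in the pairing. In path 1, N8-C6 forms and N1-C2 forms: `N#CC[N:8]=[N+:7]=[N-:1].C/[CH:6]=[CH:2]/C1CCCC1>>C[C@@H:6]1[N:8](CC#N)[N:7]=[N:1][C@H:2]1C1CCCC1`. In path 2, N8-C2 forms and N1-C6 forms: `N#CC[N:8]=[N+:7]=[N-:1].C/[CH:6]=[CH:2]/C1CCCC1>>C[C@H:6]1[N:1]=[N:7][N:8](CC#N)[C@@H:2]1C1CCCC1`. On both paths C2-C6 drops to a single bond and N8-N7 drops to a single bond.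

Which path should have the lower barrier? The forecaster judged that the electronic difference between the methyl end and the cyclopentyl end would be small. It reasoned that contact between groups would decide the matter. The forecaster expected that the cyanomethyl arm on N8 would lie close to the group on its new carbon partner. Path 2 would bring the cyclopentyl group on C2 up against that arm, and that contact should raise its barrier. Path 1 would bring just the methyl group on C6 to that arm, and the cyclopentyl group should stand beside the bare N1. The forecaster expected that path 1 would have the lower barrier.

Here the level is ωB97M-V/def2-TZVP//B3LYP-D3(BJ)/def2-SVP in the gas phase, energies are told in electronic energy and a barrier is measured from the separated molecules, save where something else is named. The blind forecast that path 1 would have the lower barrier does not hold: the barrier in electronic energy above the separated molecules at ωB97M-V/def2-TZVP//B3LYP-D3(BJ)/def2-SVP in the gas phase on path 1, 18.9 kcal/mol, and that on path 2, 18.5 kcal/mol, are about the same.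

How wide is the gap between the two paths? In the calculation, the barrier in electronic energy above the separated molecules at ωB97M-V/def2-TZVP//B3LYP-D3(BJ)/def2-SVP in the gas phase of path 2 and that of path 1 lie 0.4 kcal/mol apart, which counts as about the same. Path 2 and path 1 lie too close to name a winner.

Now the transition states. On each path the reacting atoms there form a ring of five atoms. The bond orders are of Wiberg's kind, in the IAO basis, at B3LYP-D3(BJ)/def2-SVP.

How far have the forming bonds come? N8-C6 has covered 30% of the way to its product bond order at the transition state of path 1, and N1-C2 has covered 36% of the way to its product bond order. The other pairing gives a second pair of values: N8-C2 has covered 28% of the way to its product bond order at the transition state of path 2, and N1-C6 has covered 36% of the way to its product bond order.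

Where do these saddle points stand on their paths? The transition state is early in both paths. Set side by side, the two paths are about the same in the mean share of their change in bond order that the two forming bonds have made and the synchronicity, all at the transition state.

What of the products? The cyanomethyl arm stays on N8 in both. In `C[C@H]1[C@H](C2CCCC2)N=NN1CC#N` that nitrogen is bonded to the carbon with the methyl group, and in `C[C@H]1N=NN(CC#N)[C@@H]1C1CCCC1` to the carbon with the cyclopentyl group. For these two rings, the reaction energy in electronic energy between the separate, relaxed molecules of the two sides at ωB97M-V/def2-TZVP//B3LYP-D3(BJ)/def2-SVP in the gas phase on path 1, -36.3 kcal/mol, and that on path 2, -35.7 kcal/mol, are about the same.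

One more pair of barriers remains to be read. The barrier in electronic energy above the separated molecules at B3LYP-D3(BJ)/def2-SVP in the gas phase on path 1, 12.2 kcal/mol, and that on path 2, 11.3 kcal/mol, are about the same.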